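How close can somebody get to the barrier and the transition state of this step from the structures alone?

Let us go through it item by item, beginning with what the forecaster could see and what it could not. It saw the structures, the bonds that change, the level and the medium. It saw no number of the calculation.

Here is the step as drawn: `C[CH:9](C)[S:5][S@:8](c1cccc(C(F)(F)F)c1)=[O:6]>>C[C:9](C)=[S:5].FC(F)(F)c1cccc([S:8][OH:6])c1`

Read the left side from the carbon C9. It carries two methyl groups and the hydrogen H9, and it is bonded to the sulfur S5. S5 is bonded in turn to a second sulfur, S8. S8 carries the oxygen O6 and an aryl ring, and that ring has a trifluoromethyl group at its meta position. On the right side stand two molecules. In one, C9 and S5 are joined by a double bond. In the other, S8 carries the ring and O6, and O6 carries the former H9. To get there, H9-O6 forms, H9-C9 breaks, S5-S8 breaks, C9-S5 gains double-bond character and S8-O6 drops from a double bond to a single bond.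

As drawn, from left to right, this step is a syn elimination of a thiosulfinate over five centres, giving a thiocarbonyl compound and a sulfenic acid.

The drawing says nothing about heights or distances, so the forecaster had to reason toward them. The forecaster reasoned that the two methyl groups on C9 would stabilise the developing double bond to sulfur and would make H9 easier to remove. It thought that S5-S8 would be long and weak, and it reasoned that breaking it should cost a moderate amount. It reasoned that the trifluoromethyl group would withdraw electron density from S8, would leave O6 a somewhat poorer acceptor of the hydrogen and would raise the barrier a little. The forecaster judged that these opposing effects would balance at a figure of its own for the barrier in free energy.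

The forecaster assumed that a hydrogen moving between carbon and oxygen in such a ring would sit near the midpoint of its transfer. It guessed a length for each of the two bonds at H9, with H9-C9 stretched and H9-O6 still longer than in the product. It concluded that the transition state would be central.

Now to the calculation, and first to its terms. Here the level is ωB97M-V/def2-TZVP//B3LYP-D3(BJ)/def2-SVP in the gas phase, energies are told in free energy (low modes after Grimme, 1 atm) and a barrier is measured from the reactant at its lowest located minimum, save where something else is named. The path runs in one stage.

Take the climb from the reactant to the transition state, for which the calculation gives a 26.3 kcal/mol barrier in free energy (low modes after Grimme, 1 atm) above the reactant at its lowest located minimum at ωB97M-V/def2-TZVP//B3LYP-D3(BJ)/def2-SVP in the gas phase. The blind forecast of 30.0 kcal/mol for the barrier in free energy (low modes after Grimme, 1 atm) above the reactant at its lowest located minimum at ωB97M-V/def2-TZVP//B3LYP-D3(BJ)/def2-SVP in the gas phase proved 3.7 kcal/mol too high. For the step as a whole, the balance is a reaction energy that comes to -0.5 kcal/mol in free energy (low modes after Grimme, 1 atm) between the separate, relaxed molecules of the two sides at ωB97M-V/def2-TZVP//B3LYP-D3(BJ)/def2-SVP in the gas phase.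

Next, look at the hydrogen on its way across. The optimised path has H9-C9 measuring 1.10 Å at the reactant end of the path, and the saddle region has H9-C9 measuring 1.34 Å at the transition state. The forecast of 1.36 Å for H9-C9 proved 0.02 Å too long, which counts as a hit.

On the oxygen side, the path ends with H9-O6 measuring 0.99 Å at the product end of the path, and the saddle point has H9-O6 measuring 1.26 Å at the transition state. The forecast of 1.24 Å for H9-O6 proved 0.02 Å too short, which counts as a hit.

The sulfur-sulfur bond remains, with S5-S8 measuring 2.20 Å at the reactant end of the path and S5-S8 measuring 2.63 Å at the transition state.

Lengths are one view of the structure, and electrons are another. Charges are IAO charges and bond orders are Wiberg bond orders in the IAO basis, at B3LYP-D3(BJ)/def2-SVP. The computed structure has H9-O6 with a bond order of 0.43 at the transition state, H9-C9 with a bond order of 0.45 and S5-S8 with a bond order of 0.37. The carbon-sulfur bond appears there as C9-S5 with a bond order of 1.33.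

Now the charges, atom by atom. The sulfur bearing the ring has a charge of 0.97 e on S8 at the reactant end of the path and a charge of 0.71 e on S8 at the transition state. The oxygen has a charge of -0.80 e on O6 at the reactant end of the path and a charge of -0.65 e on O6 at the transition state. The travelling hydrogen has a charge of 0.15 e on H9 at the reactant end of the path and a charge of 0.23 e on H9 at the transition state.

That leaves the look of the transition state as a whole. H9-O6 stands at 55% of its change in bond order, and H9-C9 stands at 51% of its change in bond order. S5-S8 stands at 52% of its change in bond order. On average the three forming and breaking bonds stand at 52% of their change in bond order. The blind forecast that the transition state would be central holds: the transition state is central.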